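We put the reaction on the whiteboard as drawn: `[CH:7]#[N+:6][NH-:4].C[C:5]#[C:3]C=O>>C[c:5]1[cH:7][n:6][nH:4][c:3]1C=O`. Is it the terminal carbon of the three-atom partner whose charge changes most on the way to the transition state?

One partner, `[CH:7]#[N+:6][NH-:4]`, is a chain of a carbon and two nitrogens with formal charges on the nitrogens. The other, `C[C:5]#[C:3]C=O`, is an alkyne between a methyl group and an aldehyde group. C7-C5 forms and N4-C3 forms, and the product `C[c:5]1[cH:7][n:6][nH:4][c:3]1C=O` holds a ring of five atoms.

For the nitrogen chain and the alkyne, at the reactant end of the path the two partners lie side by side in one complex.

Reactant end of the path, transition state, product end: in that order, the labelled atoms' IAO charges, at B3LYP-D3(BJ)/def2-SVP, in e: C7 -0.29, -0.12, -0.08; N6 0.18, 0.12, -0.20; N4 -0.37, -0.33, -0.08; C5 0.07, -0.02, -0.03; C3 -0.13, -0.10, -0.01.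

C7 is the carbon of the three-atom chain that bears the hydrogen, with N6 as its neighbour, and among the labelled atoms C7 has become more positive by 0.17 e on the way to the transition state, more than any other. Most of the shift in charge on the labelled atoms comes after the transition state.

The Wiberg bond orders (IAO basis, at B3LYP-D3(BJ)/def2-SVP) of the bonds that change, again at the reactant end of the path, the transition state and the product end: C7-C5 0.00, 0.28, 1.36; N4-C3 0.00, 0.14, 1.21; N6-N4 1.64, 1.52, 1.28; C7-N6 2.16, 2.13, 1.50; C5-C3 2.69, 2.49, 1.40.

The synchronicity at the transition state is 0.71: it is counted only over the bonds that form or break (C7-C5 and N4-C3), not over those that only change their order, and 1 would mean that all of them have gone through the same share of their change in bond order. C5 is the alkyne carbon that carries the methyl group, and C7-C5 makes up 86% of the stretching of the two forming bonds in the transition state's imaginary mode (383i cm-1): the largest share. The Wiberg orders of an atom's own changing bonds, summed at the reactant end of the path, then at the transition state, then at the product end: C7 (C7-C5 and C7-N6): 2.16, 2.41, 2.86, with a value at the transition state that is neither its lowest nor its highest by as much as 0.10.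

For the ring closure of the nitrogen chain onto the alkyne, the calculation gives a barrier in electronic energy above the complex of the two partners at ωB97M-V/def2-TZVP//B3LYP-D3(BJ)/def2-SVP in the gas phase that comes to 13.3 kcal/mol.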